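`COC(=O)[C@@]1(SC)C[C@@H:4]2[CH:1]=[CH:7][C@H:9]1[C:3](=O)[O:5]2`

The bonds that have to break are C9-C3 and C4-O5, in `COC(=O)[C@@]1(SC)C[C@@H:4]2[CH:1]=[CH:7][C@H:9]1[C:3](=O)[O:5]2>>O=[C:3]=[O:5].COC(=O)[C@@]1(SC)C[CH:4]=[CH:1][CH:7]=[CH:9]1`. As drawn, from left to right, this step is a retro-Diels-Alder loss of carbon dioxide from the bicyclic adduct of a 2-pyrone and an alkene. The reactant has two bridgehead carbons, C4 and C9, each bearing one hydrogen and joined by three bridges of two atoms each. One bridge is the carbon-carbon double bond between C1 and C7, with one hydrogen on each of these atoms. Another is the lactone link: C3 is a carbonyl carbon bonded to C9, and O5 is the ring oxygen bonded to C4. The third bridge runs from a methylene group on C4 to a carbon on C9 that has no hydrogen and carries a methyl ester group and a methylthio group. The two bridgeheads with the two all-carbon bridges make up a six-membered carbon ring. Nothing in the step joins two atoms that were unbonded in the reactant; every other change falls on a bond already drawn. O5-C3 rises to a double bond, and C3, with its carbonyl oxygen and O5, is now the carbon of carbon dioxide. In the ring, C9-C7 rises to a double bond, C1-C4 rises to a double bond, and C7-C1 drops to a single bond. What is new in the second product is a conjugated diene within the six-membered ring, with C4 and C9 now doubly bonded carbons at its two ends. Measured from the reactant at its lowest located minimum, the two barriers share one level, B3LYP-D3(BJ)/def2-SVP in the gas phase, which also gave geometries and harmonic frequencies; in this class one molecule passes through the saddle point. No vibration is ever at rest; what all of them keep at absolute zero is the zero-point energy, and its change enters the barrier. A correction of -2.7 kcal/mol leads from this step's barrier of 32.9 kcal/mol in electronic energy to 30.2 kcal/mol with zero-point energy. -2.6 kcal/mol is the median correction over 413 of the class's steps, and -2.7 kcal/mol to -2.4 kcal/mol holds four in five of them; the step told here lies at the lower end of that range. The class's lesson for a further step: electronic barrier less 2.6 kcal/mol for the barrier with zero-point energy; a margin of 0.2 kcal/mol covered at least four in five counted steps. 32.9 kcal/mol less 2.6 kcal/mol leaves 30.3 kcal/mol; computed: 30.2 kcal/mol; the gap, 0.1 kcal/mol, lies inside the margin.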